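`C[N:8]=[N+:7]=[N-:6].C/[CH:3]=[CH:5]/C=O`

Notes to self, reading the drawing: N8 of the azide carries a methyl group, C3 of the alkene carries a methyl group, and C5 carries a formyl group: `C[N:8]=[N+:7]=[N-:6].C/[CH:3]=[CH:5]/C=O>>C[N:8]1[N:7]=[N:6][C@H:5](C=O)[C@H:3]1C`. As drawn, from left to right, this step is a 1,3-dipolar cycloaddition of an azide to an alkene.

The azide partner is methyl azide, `C[N:8]=[N+:7]=[N-:6]`: a chain of three nitrogens, N8, N7 and N6, with the methyl group on the end atom N8, a formal plus charge on the middle atom N7 and a formal minus charge on the other end atom N6. The alkene partner is crotonaldehyde, `C/[CH:3]=[CH:5]/C=O`: a chain of four carbons with the double bond C3-C5 drawn trans. Each alkene carbon bears one hydrogen. C5 is bonded directly to the carbonyl carbon, and C3 is bonded directly to the methyl carbon.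

Now the pairing as drawn. N8-C3 forms: the nitrogen with the methyl group joins the carbon with the methyl group. N6-C5 forms: the bare end of the azide joins the carbon with the formyl group. Two bonds form, and none is drawn as breaking. N8-N7 drops to a single bond, and C3-C5 drops to a single bond. N7-N6 is drawn as a double bond on both sides of the arrow.

New in the product: a ring of five atoms, three nitrogens in a row and two carbons, with no formal charges. C3 and C5 are now stereocentres, C3 bearing N8 and C5 bearing N6 beside their old groups.

Geometries from B3LYP-D3(BJ)/def2-SVP; on them electronic energies in the gas phase, barriers from the separated molecules. 18.3 kcal/mol at M06-2X/def2-TZVP, 16.2 kcal/mol at ωB97M-V/def2-TZVP: this step's barrier moves by -2.1 kcal/mol between the two. Of its class 443 steps are computed alike: for them that move has a median of -2.4 kcal/mol, and eight of ten lie between -2.7 kcal/mol and -1.9 kcal/mol: this step lies inside that span. For a next step of this class computed alike: add the class's median to the barrier at M06-2X/def2-TZVP and allow for 0.5 kcal/mol: so near the sum came to the barrier at ωB97M-V/def2-TZVP in eight of ten or more of these steps. For this step the sum is 15.9 kcal/mol and the barrier at ωB97M-V/def2-TZVP 16.2 kcal/mol: 0.3 kcal/mol apart, within the allowance.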